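Question: how high is the barrier for the addition of `[CH2:5]=[C:2](C)C` to `[N:3]#[C:1]O`, and how does that number differ from one level of theory to another?

Two bonds have to be made, C2-C1 and C5-N3, and none is broken outright. In the labelled alkene `C[C:2](C)=[CH2:5]`, C2 carries the two methyl groups and C5 is the methylene end. In `O[C:1]#[N:3]`, C1 bears the hydroxyl group and is triply bonded to N3. The new bond C2-C1 joins the substituted alkene carbon to the hydroxyl-bearing carbon, and the new bond C5-N3 joins the methylene end to nitrogen. Within the partners, C2-C5 drops to a single bond. The link C1-N3 is drawn triple in the reactant and double in the product. The result is `C[C:2]1(C)[CH2:5][N:3]=[C:1]1O`, a ring of four members as drawn. At the saddle point the reacting atoms C1, C2, C5 and N3 likewise form a ring of four atoms.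

The saddle point and the minima on both sides were optimised at B3LYP-D3(BJ)/def2-SVP in the gas phase; every other level enters as a single point on those geometries. What is open is this: what does the climb to this saddle point cost, and what does each of the other levels make of it?

A convention comes before any energy: unless something else is named, an energy here is an electronic energy at B3LYP-D3(BJ)/def2-SVP in the gas phase, and a barrier is counted from the separated molecules. For the barriers themselves, with the saddle point and the minima on both sides kept as optimised at B3LYP-D3(BJ)/def2-SVP, the barrier in electronic energy above the separated molecules in the gas phase comes to 51.2 kcal/mol at B3LYP-D3(BJ)/def2-SVP, 55.9 kcal/mol at B3LYP/def2-SVP, 52.2 kcal/mol at M06-2X/def2-TZVP and 50.6 kcal/mol at ωB97M-V/def2-TZVP.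

Next come the shifts against the geometry's own level, in the same order of levels. For the level that carries the same name apart from the dispersion label, going from B3LYP-D3(BJ)/def2-SVP to B3LYP/def2-SVP//B3LYP-D3(BJ)/def2-SVP, in electronic energy in the gas phase, raises the barrier, counted from the separated molecules, by 4.7 kcal/mol. For the final level of the series, going from B3LYP-D3(BJ)/def2-SVP to ωB97M-V/def2-TZVP//B3LYP-D3(BJ)/def2-SVP, in electronic energy in the gas phase, moves the barrier, counted from the separated molecules, by 0.5 kcal/mol, which counts as about the same.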